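What has to happen to the bonds in `NC(=O)[C:9](=O)[CH2:7][CH2:2][CH3:5]>>[CH2:7]=[CH2:2].NC(=O)[C:9](=O)[CH3:5]`, and what barrier does the calculation give for it?

C5-C9 has to be made, and C7-C9 and C2-C5 have to be broken. Its class: steps of two public data sets, computed anew, in which bonds between the same elements form, break and change their order in the same pattern.

Let us read the reactant from one end to the other. It is an open chain of carbons. At one end stands an amide group, whose carbonyl carbon carries the amino group and a doubly bonded oxygen. That carbonyl carbon is bonded to C9, a ketone carbon with its own doubly bonded oxygen, and the two carbonyl groups therefore stand on neighbouring carbons. From C9 the chain runs through the methylene carbon C7 to the methylene carbon C2, and it ends in the methyl carbon C5. C9 bears no hydrogen, C7 and C2 bear two hydrogens each, and C5 bears three.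

The reacting atoms are these four carbons. The amide group and the ketone oxygen stand outside the list of bonds that change, and every hydrogen stays on the carbon that holds it in the reactant. At the saddle point C9, C7, C2 and C5 form a ring of four atoms, and its edges are the four bonds that change: C5-C9, C7-C9, C2-C5 and C7-C2.

One molecule gives two. The new bond C5-C9 puts the methyl group on C9, whose ketone now stands between that methyl group and the amide group. C7-C2 rises to a double bond, and the result is ethene, with two hydrogens on each of its carbons.

Both barriers are electronic energies in the gas phase, counted from the minimum at the reactant end of the path, on geometries from B3LYP-D3(BJ)/def2-SVP. At M06-2X/def2-TZVP this step's barrier is 90.5 kcal/mol, at ωB97M-V/def2-TZVP 91.6 kcal/mol: a move by +1.1 kcal/mol. Eight of ten of the 413 steps of its class computed alike show a move between -0.9 kcal/mol and +1.7 kcal/mol, with a median of +0.6 kcal/mol: this step lies inside that span. For a next step of this class computed alike: add the class's median to the barrier at M06-2X/def2-TZVP and allow for 1.5 kcal/mol: in eight of ten or more of these steps the sum lay that near the barrier at ωB97M-V/def2-TZVP. On this step itself 90.5 kcal/mol with the median added gives 91.1 kcal/mol, 0.5 kcal/mol from the 91.6 kcal/mol at ωB97M-V/def2-TZVP: within that allowance; with nothing added the two barriers lie 1.1 kcal/mol apart; this step is one of the 413 steps counted.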